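Let us put on the board what the forecaster could see, and what it could not. It saw two copies of one molecule, `C=C(C)N`, drawn as `C=[C:9](C)[NH2:4]` and `C[C:6](N)=[CH2:3]`, and the single product `C=[C:9](C)[C:6](C)(N)[CH2:3][NH2:4]`. It was given the list of bonds that change, and it was told what was asked. It saw no number of any calculation.

We read the drawing ourselves. In the one reactant C9 carries the amino nitrogen N4, a methyl group and a double bond to a methylene carbon. In the other reactant C6 carries its own amino group and a methyl group, and it is doubly bonded to the methylene carbon C3. Now the product. C6-C9 forms. C3-N4 forms. C9-N4 breaks. C6-C3 drops to a single bond. The four atoms C9, N4, C3 and C6 make up a ring of four at the saddle point, and the double bond from C9 to its methylene carbon is drawn the same on both sides.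

Now the forecaster's argument. The forecaster pictured a four-centre exchange in which the orbitals could not overlap well. It reasoned that the price of breaking the carbon-nitrogen bond and the pi bond would be paid before the new bonds gave anything back. The forecaster thought the amino and methyl groups would soften this somewhat, and it expected the barrier to remain high all the same. On the energy balance, the forecaster argued that a pi bond and a sigma bond would be traded for two sigma bonds, so the product should lie below the reactants. It expected that gain to be limited, since both enamine conjugations would be lost. From such a balance the forecaster concluded that the transition state should be central. The breaking bond from C9 to N4 was expected to be strongly stretched there, and the forming bond from C3 to N4 was expected to be slightly longer than that.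

We turn to the calculation, geometry before energy. The saddle point shows 2.22 Å for C6-C9 and 1.71 Å for C3-N4 and 1.51 Å for C9-N4 at the transition state. On the two bonds to nitrogen, C9-N4 at the transition state, 1.51 Å, is shorter than C3-N4, 1.71 Å. For anything beyond lengths we need a convention: the charges are IAO charges and the bond orders are of Wiberg's kind, in the IAO basis, at B3LYP-D3(BJ)/def2-SVP on the data set's geometries. At the nitrogen the calculation gives a bond order of 0.66 for C3-N4 at the transition state and a bond order of 0.91 for C9-N4. The new carbon-carbon contact has a bond order of 0.31 for C6-C9, and the former double bond has a bond order of 1.18 for C6-C3. On how far each has come: C3-N4 has made 64% of its change in bond order, and C9-N4 has made 21% of its change in bond order. For the carbon-carbon bond, C6-C9 has made 32% of its change in bond order. Over the whole set, the three forming and breaking bonds have made 39% of their change in bond order on average. The calculation also gives a synchronicity of 0.68 at the transition state. The charges across the ring are worth a line on the board: the calculation gives N4 with a charge of -0.29 e at the transition state and C9 with a charge of 0.12 e, and on the other side C3 with a charge of -0.14 e and C6 with a charge of -0.08 e.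

Now we need energies, and a word on how they are counted: what follows is electronic energy at B3LYP-D3/TZVP in the gas phase wherever nothing else is named, with each barrier counted from the separate reactants, each as the data set optimised it on its own. The energies are the RGD1 data set's own, at B3LYP-D3/TZVP; the set assigned the saddle point to this reaction with a trained classifier and reports no path followed from it at a DFT level; bond orders and charges are ours, at B3LYP-D3(BJ)/def2-SVP on the data set's geometries. For the climb the calculation gives a 67.1 kcal/mol barrier in electronic energy at B3LYP-D3/TZVP in the gas phase (above the separate reactants, each as the data set optimised it on its own). Between the two sides it gives a -7.0 kcal/mol reaction energy in electronic energy at B3LYP-D3/TZVP in the gas phase (between the molecules of the two sides, each as the data set optimised it on its own). For the way back it gives a reverse barrier of 74.2 kcal/mol in electronic energy at B3LYP-D3/TZVP in the gas phase (above the product as the data set optimised it on its own).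

That leaves the verdicts, item by item. On the barrier: the blind forecast of 48.0 kcal/mol for the barrier in electronic energy at B3LYP-D3/TZVP in the gas phase (above the separate reactants, each as the data set optimised it on its own) lies 19.1 kcal/mol under the calculated value. On the position of the saddle point: the blind forecast that the transition state would be central does not hold: this is an early transition state. On the forming bond to nitrogen: the blind forecast of 2.05 Å for C3-N4 at the transition state is 0.34 Å longer than the calculated value. On the breaking bond to nitrogen: the forecast of 1.95 Å for C9-N4 is 0.44 Å longer than the calculated value.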